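An indazole ring system and a pyridine ring bearing chlorine are joined through an open chain in molecule A, `O=C(O[CH2:7][C:1]([NH:3][c:6]1ncc(Cl)c[cH:2]1)=[O:5])c1n[nH]c2ccccc12`. The pyrazole half of the indazole carries an ester carbonyl group, the ester oxygen is bonded to the methylene carbon C7, and C7 is bonded to the amide carbon C1, which bears O5. N3 of this amide holds H3 and links to C6, the pyridine carbon beside the ring nitrogen. A single pyridone ring forms the core of molecule B, `CC(C)[C@H](NC(=O)Cn1ccc[c:9]([NH:13][C:14](C(O)=[O:8])=[O:12])c1=[O:11])C(=O)C(F)(F)F`. Its ring nitrogen carries a side chain with a further amide, an isopropyl group and, at the far end, a trifluoromethyl ketone. The ring carbonyl carbon, bearing O11, stands between that nitrogen and C9, and C9 links to N13, which holds H13. N13 is bonded to the carbonyl carbon C14, which bears O12 and a carboxylic acid group containing O8. Each shows a turn about the carbon-nitrogen bond in an N-aryl amide. The same arrangement appears at both axes: a carbonyl carbon with its oxygen at the one end, and at the other a nitrogen holding a hydrogen and a ring carbon. The surroundings of the axes differ. C1 bears a methylene carbon, whereas C14 bears the carbonyl carbon of the acid. On the ring side, C6 has a ring nitrogen as neighbour, whereas C9 has the ring carbonyl carbon as neighbour, which places O11 a few bonds from H13. A neural network potential named OrbMol v2 produced geometries and energies. Each path is read at the points called before the turn, at the saddle point and after the turn. The scale is gas-phase electronic energy, from the starting form. The chloropyridine amide turns over a saddle point 15.1 kcal/mol above the start for molecule A. One starting conformer of each molecule was followed. The step of molecule A ends 5.3 kcal/mol above its start, which leaves 9.8 kcal/mol for the reverse step of molecule A. C6 and H3 of molecule A trade places: C6 is on the side of O5 before the turn, H3 after the turn. C1-N3 of molecule A goes from 1.37 Å before the turn to 1.44 Å in the transition structure and to 1.38 Å after the turn. The sum of the three bond angles at N3 of molecule A moves from 360° through about 345° in the transition structure to 358°. At the saddle point C6 and H3 of molecule A straddle the carbonyl plane and lean toward O5. The torsion angle O5-C1-N3-H3 of molecule A goes from about 175° before the turn to 65° in the transition state and to about 15° after the turn. N3-C6 of molecule A turns as well on the way; before the turn the tilt about N3-C6, counted from flat, of molecule A is about 0°, at the transition state about 25°, after the turn about 40°. The potential stands in for ωB97M-V with def2-TZVPD. The pyridone amide has to pass a saddle point 20.6 kcal/mol above the start for molecule B. The end of molecule B lies 7.8 kcal/mol above the start. Each molecule has one located transition state here, and others may exist. Before the turn C9 of molecule B stands on the side of O12, and after the turn H13 does. Before the turn C14-N13 of molecule B is 1.35 Å, at the transition state 1.44 Å, after the turn 1.37 Å. Around H13 the drawing places O8 of the acid group and O11 of the ring carbonyl, and the contacts to these atoms are followed along the path. H13···O8 of molecule B goes from 2.2 Å before the turn to 2.7 Å at the saddle point and to 3.8 Å after the turn. Before the turn the contact H13···O11 of molecule B is 2.2 Å, at the saddle point 3.6 Å, after the turn 3.6 Å. C9-N13 of molecule B turns as well on the way. From molecule A to molecule B the barrier goes up by 5.5 kcal/mol. The comparison sets the indazole ester chain beside the pyridone side chain, and the methylene carbon C7 beside the acid group on C14. The molecules differ in more than the groups beside the axis.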